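`Oc1cc(Oc2cc(C(F)(F)F)cc(C(F)(F)F)c2)cc[c:5]1[NH:6][C:3]([c:1]1c(F)cccc1Cl)=[O:4]`, named compound P, starts at a phenyl ring with trifluoromethyl groups at both meta positions. An ether oxygen leads from that ring to a benzene ring bearing a hydroxyl group on the carbon beside C5. C5 is bonded to N6, and N6 to the carbonyl carbon C3 with its oxygen O4; C3 also holds C1 of a phenyl ring flanked by fluorine and chlorine. The step, each time, is a rotation about the bond from carbon to nitrogen of an N-aryl amide. C5 and H6 of compound P trade places: C5 is on the side of O4 at the outset, H6 at the finish. OrbMol v2 (a neural network potential) provided geometries and energies. C3-N6 of compound P goes from 1.36 Å at the outset to 1.44 Å at the top and to 1.37 Å at the finish. N6-C5 of compound P turns as well on the way, and the group joined through C3-C1 of compound P turns as well.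

`Cc1c[c:8]([NH:7][C:9](c2c([OH:10])nn3ccccc23)=[O:11])c(C)cc1Sc1ccncc1`, named compound Q, starts at a pyridine ring whose para carbon is joined through a sulfur atom to a benzene ring with methyl groups, of which one sits on the carbon beside C8. C8 holds N7, which carries H7 and is bonded to the carbonyl carbon C9 with its oxygen O11. C9 also bears a fused pyrazole and pyridine ring system, and the ring carbon next to that attachment holds the hydroxyl oxygen O10. At the outset C8 of compound Q stands on the side of O11, and at the finish H7 does. C9-N7 of compound Q reads 1.44 Å at the top, against 1.37 Å at the outset and 1.38 Å at the finish. The distance H7···O10 of compound Q is 2.1 Å at the outset, 2.8 Å at the top and 4.0 Å at the finish. The group joined through C8-N7 of compound Q turns as well.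

`O=S(=O)(c1ccc(C(F)(F)F)cc1)n1c[c:14]([NH:17][C:18](c2cccc[n:15]2)=[O:16])cn1`, named compound R, starts at a trifluoromethyl group on a phenyl ring. A sulfonyl group joins that ring to a pyrazole nitrogen, and C14 of the pyrazole holds N17, which carries H17. N17 is bonded to the carbonyl carbon C18 with its oxygen O16, and C18 also bears a pyridine ring whose nitrogen N15 is bonded to the attachment carbon. C14 and H17 of compound R trade places: C14 is on the side of O16 at the outset, H17 at the finish. C18-N17 of compound R goes from 1.36 Å at the outset to 1.44 Å at the top and to 1.37 Å at the finish. The contact H17···N15 of compound R goes from 2.2 Å at the outset to 3.5 Å at the top and to 3.8 Å at the finish. The group joined through N17-C14 of compound R turns as well. The potential was built to copy ωB97M-V in def2-TZVPD.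

How do the barriers of these compounds rank? The scale is gas-phase electronic energy, from the starting form. The profiles give a climb of 14.3 kcal/mol to the saddle point for compound Q and a 19.3 kcal/mol barrier for compound P. The list closes with a 25.3 kcal/mol barrier for compound R. Each barrier comes from one starting conformer only. Counted from the start, the final form of compound Q is 5.5 kcal/mol higher. The barriers rise in the order compound Q, compound P, compound R. The end of compound P lies 1.7 kcal/mol above the start. These are different molecules, so a gap in barrier need not come from the axis alone. The second minimum of compound R sits 9.6 kcal/mol above the first. Each molecule has one computed saddle point here, and more may exist.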